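`C[C:6](C)=[CH:5][CH2:8][CH:1]=O`

A: Four atoms make up the ring in which the bonds change at the saddle point: C1, C8, C5 and C6. The starting aldehyde is `C[C:6](C)=[CH:5][CH2:8][CH:1]=O`. Its formyl carbon C1 hangs on the methylene carbon C8, and C8 is joined to the alkene carbon C5.

B: And the product?

A: `C[C:6](C)([CH:1]=O)[CH:5]=[CH2:8]`. The formyl group now stands on C6, the carbon that bears the two methyl groups. C6-C1 forms and C8-C1 breaks. C8-C5 rises to a double bond. C6-C5 drops to a single bond.

B: So the formyl group moves from one end of a three-carbon unit to the other end, and the double bond changes place. Where do the geometries come from?

A: The saddle point and the minima on both sides of it were optimised at B3LYP-D3(BJ)/def2-SVP in the gas phase. The two other levels are single points on those structures.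

B: Then what is open? How high is the barrier at the level of the geometries? What do the other two levels give for the same saddle point? Which way does each shift go, and by how much?

A: The convention comes ahead of any number: energies are given in electronic energy at B3LYP-D3(BJ)/def2-SVP in the gas phase, unless something else is named, and a barrier is counted from the minimum at the reactant end of the path.

B: Good. Now the barriers, one level after another.

A: For this formyl shift, keeping the structures of the saddle point and of the minima on both sides as B3LYP-D3(BJ)/def2-SVP gave them, the barrier in electronic energy above the minimum at the reactant end of the path in the gas phase is 61.6 kcal/mol at B3LYP-D3(BJ)/def2-SVP, 62.6 kcal/mol at M06-2X/def2-TZVP and 64.5 kcal/mol at ωB97M-V/def2-TZVP.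

B: Is there an energy difference between the two aldehydes?

A: Yes. The geometry's own level yields a 4.0 kcal/mol reaction energy in electronic energy between the minima at the two ends of the path at B3LYP-D3(BJ)/def2-SVP in the gas phase. Next comes a 2.8 kcal/mol reaction energy in electronic energy between the minima at the two ends of the path at M06-2X/def2-TZVP//B3LYP-D3(BJ)/def2-SVP in the gas phase. The third value is a 2.6 kcal/mol reaction energy in electronic energy between the minima at the two ends of the path at ωB97M-V/def2-TZVP//B3LYP-D3(BJ)/def2-SVP in the gas phase.

B: Back to the barrier, then. What are the shifts against the level of the geometries, in the same order?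

A: For the second level, in electronic energy in the gas phase, the change from B3LYP-D3(BJ)/def2-SVP to M06-2X/def2-TZVP//B3LYP-D3(BJ)/def2-SVP moves the barrier, counted from the minimum at the reactant end of the path, by 1.0 kcal/mol, which counts as about the same.

B: And for the third?

A: There, in electronic energy in the gas phase, the change from B3LYP-D3(BJ)/def2-SVP to ωB97M-V/def2-TZVP//B3LYP-D3(BJ)/def2-SVP raises the barrier, counted from the minimum at the reactant end of the path, by 2.9 kcal/mol.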